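The forecaster could see the structures, the bonds that change, and the level and medium asked for. It could see no energy, no length and no bond order. The reactant is `C[C@H:8]([C:4](=O)[CH:3]=[N+:1]=[N-:6])c1ncco1`: a carbonyl carbon C4 that carries on one side the diazo carbon C3, with N1 and N6 beyond it, and on the other side C8, which bears a methyl group and an oxazole ring. The products are `C[C@H:8]([CH:3]=[C:4]=O)c1ncco1` and `[N:1]#[N:6]`. Read off the drawing, C3-N1 breaks, C8-C4 breaks, and C8-C3 forms, so that C8 moves from the carbonyl carbon to its neighbour.

How high would the barrier be? The forecaster reasoned that giving up the stabilisation of the diazo carbon by the carbonyl group would be the costly part. It reasoned that a migrating carbon with a methyl group and a heterocycle could carry some positive character while bridging, and it expected this to ease the migration. The guessed barrier was set with that relief in mind.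

What would the saddle point look like? The forecaster pictured the nitrogen leaving while the migration would only be starting. C8 and C3 should then still stand apart, somewhat closer than in the reactant, and C8-C4 should be stretched only slightly beyond a single bond. The forecaster concluded that the transition state would be early, since it judged the migration to define the product's connectivity.

Now the geometry of the optimised saddle point, starting with the bond that forms. The migrating carbon is found with C8-C3 measuring 2.24 Å at the transition state, against C8-C3 measuring 1.52 Å at the product end of the path. On that distance, the blind forecast of 2.15 Å for C8-C3 at the transition state was 0.09 Å too short, which counts as a hit.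

Next the bond that C8 gives up. It starts with C8-C4 measuring 1.55 Å at the reactant end of the path, and the saddle point has C8-C4 measuring 1.65 Å at the transition state. The forecast of 1.62 Å for C8-C4 was 0.03 Å too short, which counts as a hit.

The bond to nitrogen goes from C3-N1 measuring 1.31 Å at the reactant end of the path to C3-N1 measuring 2.10 Å at the transition state.

How far has each bond come? Here by bond order is meant the Wiberg bond order in the IAO basis, by charge the IAO charge, at B3LYP-D3(BJ)/def2-SVP. In these terms C3-N1 has made 80% of its change in bond order at the transition state, while C8-C3 has made 17% of its change in bond order and C8-C4 has made 22% of its change in bond order. The sequence on the way is stated plainly: along the path C8-C3 lags behind C3-N1, and along the path C3-N1 changes before C8-C4. Yet along the path the bonds change in one stage. Over the whole set, on average the three forming and breaking bonds stand at 40% of their change in bond order at the transition state. As to where the saddle point lies, the blind forecast that the transition state would be early holds: this is an early transition state.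

Where does the charge go as nitrogen leaves? N1 carries a charge of 0.26 e on N1 at the reactant end of the path and a charge of 0.05 e on N1 at the transition state. C3 carries a charge of -0.30 e on C3 at the reactant end of the path and a charge of -0.24 e on C3 at the transition state.

What remains is the energy. For everything below, the level is PBE0-D3(BJ)/def2-TZVP//B3LYP-D3(BJ)/def2-SVP in the gas phase and the energies are given in electronic energy, unless something else is named; a barrier is counted from the reactant at its lowest located minimum. The products lie at a reaction energy of -22.2 kcal/mol in electronic energy between the separate, relaxed molecules of the two sides at PBE0-D3(BJ)/def2-TZVP//B3LYP-D3(BJ)/def2-SVP in the gas phase. A continuum of solvent was tried as well: going from the gas phase to the SMD (solvation model based on density) continuum model of acetonitrile at B3LYP-D3(BJ)/def2-SVP, in electronic energy, moves the barrier, counted from the reactant at its lowest located minimum, by 0.1 kcal/mol, which counts as about the same. Across the functionals, the barrier in electronic energy above the reactant at its lowest located minimum in the gas phase, always with the saddle point and the minima on both sides as optimised at B3LYP-D3(BJ)/def2-SVP, comes to 44.5 kcal/mol at B3LYP-D3(BJ)/def2-SVP, 38.7 kcal/mol at B3LYP-D3(BJ)/def2-TZVP, 38.5 kcal/mol at M06-2X/6-311+G(d,p), 39.8 kcal/mol at ωB97X-D/6-311+G(d,p) and 43.6 kcal/mol at PBE0-D3(BJ)/def2-TZVP. For the height of the climb, the blind forecast of 26.0 kcal/mol for the barrier in electronic energy above the reactant at its lowest located minimum at PBE0-D3(BJ)/def2-TZVP//B3LYP-D3(BJ)/def2-SVP in the gas phase was 17.6 kcal/mol too low. On the same geometries the more reliable ωB97M-V/def2-TZVP gives this step a barrier of 35.3 kcal/mol and a reaction energy of -31.9 kcal/mol.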